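A: Take `Cc1ccc([C:7]([CH2:6][O:1][CH:8]=[CH2:4])=[CH2:2])cc1>>Cc1ccc([C:7](=[CH2:6])[CH2:2][CH2:4][CH:8]=[O:1])cc1`. A para-methylphenyl ring sits on C7. Besides that ring, C7 carries the methylene C6, which is bonded to O1, and the terminal methylene C2, joined to C7 by a double bond.

B: And on the far side of the oxygen?

A: O1 is also bonded to C8. C8 bears one hydrogen and is joined by a double bond to the terminal methylene C4. So the chain runs C2, C7, C6, O1, C8, C4, with a double bond at each end.

B: Which atoms are bonded in the product that stood apart in the reactant?

A: The two ends of that chain. In the product `[CH2:6]=[C:7]([CH2:2][CH2:4][CH:8]=[O:1])c1ccc(C)cc1`, C4-C2 is the new bond.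

B: What becomes of the oxygen?

A: O1-C6 breaks, and O1 remains on C8 as the aldehyde oxygen. C8-O1 rises to a double bond, and C4-C8 drops to a single bond.

B: And the other side, around C7?

A: C6-C7 rises to a double bond and C7-C2 drops to a single bond. The aryl ring stays on C7, which now carries the terminal methylene C6 and the chain that ends in the aldehyde.

B: Does the ring take part?

A: The ring and its methyl group keep all their bonds as drawn.

B: What shape do the reacting atoms take at the saddle point?

A: The calculation has O1, C6, C7, C2, C4 and C8 in a ring of six atoms at the transition state, a chair.

B: How high is the barrier to that chair?

A: Energies are electronic, at B3LYP-D3(BJ)/def2-SVP; the barrier is counted from the minimum at the reactant end of the path; each number in a solvent rests on single points at the gas-phase geometries and is set against the gas phase; 0.5 kcal/mol or less counts as about the same. The calculation gives this step a barrier of 25.2 kcal/mol in the gas phase.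

B: For acetonitrile, the conductor-like model lowers the barrier by 0.3 kcal/mol; SMD lowers it by 0.4 kcal/mol: both count as about the same as in the gas phase.

A: For toluene, the conductor-like model lowers the barrier by 0.2 kcal/mol; SMD lowers it by 0.5 kcal/mol: both count as about the same as in the gas phase.

B: Between the two solvents in the conductor-like model the barrier differs by 0.1 kcal/mol, which counts as about the same.

A: Charges are IAO charges.

B: The labelled atoms as drawn are O1, C2, C4, C6, C7 and C8: at them C4-C2 forms, O1-C6 breaks, C8-O1 and C6-C7 rise to double bonds, and C4-C8 and C7-C2 drop to single bonds.

A: Signs aside, the labelled atoms bear 0.14 e more charge at the transition state than at the reactant end of the path.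

B: Take 100 steps computed alike whose labelled atoms bear over 0.10 e more charge, signs aside, at the transition state: acetonitrile in the conductor-like model lowers the barrier in 64 of them, leaves it about the same in 20 and raises it in 16; this step is among the 20 with about the same barrier; in SMD acetonitrile leaves this step's barrier about the same.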